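`C[C:3](=[O:8])[N:2](c1ccc(Cl)cc1)[SiH3:9]`

The nitrogen N2 of `C[C:3](=[O:8])[N:2]([SiH3:9])c1ccc(Cl)cc1` carries three groups: the carbonyl carbon C3, a phenyl ring with chlorine in the para position, and a silyl group whose silicon, Si9, bears three hydrogens. C3 carries a methyl group besides N2 and is drawn with a double bond to the oxygen O8, which has no other neighbour. With the reacting atoms labelled, the step is `C[C:3](=[O:8])[N:2](c1ccc(Cl)cc1)[SiH3:9]>>C/[C:3]([O:8][SiH3:9])=[N:2]\c1ccc(Cl)cc1`. As drawn, from left to right, this step is a 1,3-shift of a silyl group from nitrogen to oxygen.

The reacting atoms make up an open chain of four in the reactant, with Si9 on N2, N2 on C3 and C3 on O8. Silicon sits at one end of this chain and oxygen at the other. Both structures are neutral, with no formal charges drawn, and both contain the same atoms; nothing enters or leaves. Two bonds to silicon are involved: Si9-O8 forms and Si9-N2 breaks. The two bonds of the carbon in the middle of the chain change as well: N2-C3 rises to a double bond, and C3-O8 drops to a single bond. The methyl group, the three hydrogens on silicon, the phenyl ring and its chlorine take part in none of these bond changes. New in `C/[C:3](=[N:2]\c1ccc(Cl)cc1)[O:8][SiH3:9]` are the Si9-O8 bond and the N2-C3 double bond: O8 now links C3 to the silyl group, C3 bears the methyl group, O8 and N2, and N2 bears the chlorophenyl ring and no silicon.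

Counted from the reactant at its lowest located minimum: electronic energies, gas phase, geometries from B3LYP-D3(BJ)/def2-SVP throughout. This step's barrier is 11.1 kcal/mol at M06-2X/def2-TZVP and 10.7 kcal/mol at ωB97M-V/def2-TZVP: it moves by -0.4 kcal/mol. In its class, 105 steps computed alike, the same change comes to -1.3 kcal/mol in the median and to between -1.7 kcal/mol and -0.7 kcal/mol in eight of ten: this step lies over the upper end of that span. For a next step of this class computed alike: add the class's median to the barrier at M06-2X/def2-TZVP and allow for 0.6 kcal/mol: in eight of ten or more of these steps the sum lay that near the barrier at ωB97M-V/def2-TZVP. For this step the sum is 9.8 kcal/mol and the barrier at ωB97M-V/def2-TZVP 10.7 kcal/mol: 0.9 kcal/mol apart, outside the allowance; taken as it is, the barrier at M06-2X/def2-TZVP misses that at ωB97M-V/def2-TZVP by 0.4 kcal/mol; this step is itself among the 105 steps counted.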